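Take the step as drawn, `c1(-c2ccc(c(c2)Cl)Cl)c(-c2ccc(Cl)c(Cl)c2)nn[c:3](c1C#N)[O-:7].[CH3:9][Cl:6]>>c1cc(Cl)c(cc1-c1nn[c:3](c(C#N)c1-c1ccc(c(Cl)c1)Cl)[O:7][CH3:9])Cl.[Cl-:6]`. On the left, O7 carries the negative charge and sits on ring carbon C3. C3 has a ring nitrogen on one side and, on the other, the ring carbon that bears the cyano group. The other two carbons of the six-membered ring each carry a dichlorophenyl group, and the two ring nitrogens are bonded to each other. The partner is chloromethane, where C9 bears three hydrogens and Cl6. On the right, the new bond O7-C9 forms, C9-Cl6 breaks, and Cl6 stands alone as chloride.

The change drawn is an SN2 attack on an alkyl halide by an aryloxide.

How high is the barrier of this step? Does one saddle point give one number, or several, and what separates them?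

For the figures below, energies are gas-phase electronic energy, measured from the separated molecules, unless said otherwise. A neural network potential named OrbMol v2 produced both geometries and energies. The calculation puts this step at a barrier of 14.8 kcal/mol in electronic energy above the separated molecules. The path was followed from a single initial conformer.

Electronic energy leaves out the vibrations of the molecules. What becomes of the number in free energy? The treatment of low modes after Grimme gives each vibration an entropy between that of a harmonic oscillator and that of a free rotor, the softer the vibration the closer to the rotor, while zero-point energy and enthalpy stay harmonic. In free energy (298 K and 1 atm, low modes after Grimme), the barrier counted from the separated molecules stands 11.9 kcal/mol above its value in electronic energy. The step now carries a barrier of 26.7 kcal/mol in free energy above the isolated molecules.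

From where is the barrier counted? The substrate and the chloromethane can be taken as two separate molecules, or as the pair that sits together at the minimum on the reactant side. The same saddle point also carries a barrier of 23.3 kcal/mol in electronic energy above the complex of both partners. Counting from the complex of the two partners instead of the isolated molecules puts 8.5 kcal/mol on the electronic barrier. In free energy, this saddle point shows a barrier of 24.9 kcal/mol in free energy above the partners' complex. The potential approximates ωB97M-V in def2-TZVPD.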